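How far do the barrier and the reaction energy of the step `CC(=O)[CH:4]=[N+:5]=[N-:7].C[C:3](C1OCCO1)=[CH2:2]>>CC(=O)[C@@H:4]1[N:5]=[N:7][CH2:2][C@@:3]1(C)C1OCCO1` differ from level to level of theory?

At the saddle point the bonds change in a ring of five atoms: C4, N5, N7, C2 and C3. In `CC(=O)[CH:4]=[N+:5]=[N-:7]`, C4 carries a hydrogen and the carbonyl group and is bonded to N5, and N7 is the terminal nitrogen. In `[CH2:2]=[C:3](C)C1OCCO1`, C3 carries a methyl group and a ring with two oxygen atoms, and C2 is the methylene end. Two new bonds form, C4-C3 and N7-C2. C4-N5 drops to a single bond, and C3-C2 drops to a single bond. The step drawn here, read from left to right, is a 1,3-dipolar cycloaddition of a diazo compound to an alkene. The saddle point is s-trans: the carbonyl group on C4 has its oxygen on the side of its bond to C4 away from the double bond C4-N5.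

The saddle point and the minima on both sides were optimised at B3LYP-D3(BJ)/def2-SVP, and each other level is a single point on those geometries. Two questions stand open. What does each single point do to the barrier? And how high is the barrier at each level? What follows is electronic energy at B3LYP-D3(BJ)/def2-SVP in the gas phase, with each barrier counted from the separated molecules, wherever nothing else is named.

The first single point has the functional of the geometry's own level with another basis set. Set against B3LYP-D3(BJ)/def2-SVP, B3LYP-D3(BJ)/def2-TZVP//B3LYP-D3(BJ)/def2-SVP raises the barrier, counted from the separated molecules, by 4.1 kcal/mol; both barriers are in electronic energy in the gas phase. Two further levels keep the basis set of the geometry's own level and carry other functionals. Set against B3LYP-D3(BJ)/def2-SVP, PBE0-D3(BJ)/def2-SVP//B3LYP-D3(BJ)/def2-SVP moves the barrier, counted from the separated molecules, by 0.5 kcal/mol: the two values count as about the same; both barriers are in electronic energy in the gas phase. Set against B3LYP-D3(BJ)/def2-SVP, ωB97X-D/def2-SVP//B3LYP-D3(BJ)/def2-SVP raises the barrier, counted from the separated molecules, by 3.3 kcal/mol; both barriers are in electronic energy in the gas phase. A fourth functional comes with the basis set of the first single point. Set against B3LYP-D3(BJ)/def2-SVP, ωB97M-V/def2-TZVP//B3LYP-D3(BJ)/def2-SVP raises the barrier, counted from the separated molecules, by 4.7 kcal/mol; both barriers are in electronic energy in the gas phase. The last level carries a functional and a basis set of its own. Set against B3LYP-D3(BJ)/def2-SVP, M06-2X/6-31G(d)//B3LYP-D3(BJ)/def2-SVP raises the barrier, counted from the separated molecules, by 2.3 kcal/mol; both barriers are in electronic energy in the gas phase.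

Now the barriers themselves, in the same order. For the geometry's own level, the calculation gives a 13.9 kcal/mol barrier above the separated molecules, in electronic energy at B3LYP-D3(BJ)/def2-SVP in the gas phase. The first single point yields an 18.0 kcal/mol barrier above the separated molecules, in electronic energy at B3LYP-D3(BJ)/def2-TZVP//B3LYP-D3(BJ)/def2-SVP in the gas phase. Next comes a 13.4 kcal/mol barrier above the separated molecules, in electronic energy at PBE0-D3(BJ)/def2-SVP//B3LYP-D3(BJ)/def2-SVP in the gas phase. Then comes a 17.2 kcal/mol barrier above the separated molecules, in electronic energy at ωB97X-D/def2-SVP//B3LYP-D3(BJ)/def2-SVP in the gas phase. The fourth single point yields an 18.6 kcal/mol barrier above the separated molecules, in electronic energy at ωB97M-V/def2-TZVP//B3LYP-D3(BJ)/def2-SVP in the gas phase. The last one has a 16.2 kcal/mol barrier above the separated molecules, in electronic energy at M06-2X/6-31G(d)//B3LYP-D3(BJ)/def2-SVP in the gas phase.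

Now the reaction energies, again in that order. The geometry's own level has a -28.3 kcal/mol reaction energy between the separate, relaxed molecules of the two sides, in electronic energy at B3LYP-D3(BJ)/def2-SVP in the gas phase. The first single point has a -21.5 kcal/mol reaction energy between the separate, relaxed molecules of the two sides, in electronic energy at B3LYP-D3(BJ)/def2-TZVP//B3LYP-D3(BJ)/def2-SVP in the gas phase. Next comes a -36.6 kcal/mol reaction energy between the separate, relaxed molecules of the two sides, in electronic energy at PBE0-D3(BJ)/def2-SVP//B3LYP-D3(BJ)/def2-SVP in the gas phase. Then comes a -36.6 kcal/mol reaction energy between the separate, relaxed molecules of the two sides, in electronic energy at ωB97X-D/def2-SVP//B3LYP-D3(BJ)/def2-SVP in the gas phase. The fourth single point has a -34.0 kcal/mol reaction energy between the separate, relaxed molecules of the two sides, in electronic energy at ωB97M-V/def2-TZVP//B3LYP-D3(BJ)/def2-SVP in the gas phase. The last one has a -36.9 kcal/mol reaction energy between the separate, relaxed molecules of the two sides, in electronic energy at M06-2X/6-31G(d)//B3LYP-D3(BJ)/def2-SVP in the gas phase.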